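Let us put the reaction on the board as drawn: `C[C:9]([C:4](N)=[O:1])=[C:8](C)C>>C[C:9]1=[C:4](N)[O:1][C:8]1(C)C`. Which of the four labelled atoms changes its charge by the greatest amount on the way to the transition state?

We start with the open chain, `C[C:9]([C:4](N)=[O:1])=[C:8](C)C`. It is an unsaturated primary amide. C4 is the carbonyl carbon; it bears the amino group and is doubly bonded to O1. C4 is joined to C9, an alkene carbon that also bears one methyl group. C9 is doubly bonded to C8, and C8 bears two methyl groups. The four labelled atoms thus make a chain that runs O1, C4, C9, C8, with a double bond at each end of it and a single bond in the middle.

On the other side of the arrow stands `C[C:9]1=[C:4](N)[O:1][C:8]1(C)C`. The chain is now a ring of four atoms, three carbons and one oxygen. C8-O1 is the new bond. C9-C8 drops to a single bond. C4-C9 rises to a double bond. C4-O1 drops to a single bond. In the ring, C8 keeps its two methyl groups and has four single bonds, and C4 keeps its amino group beside the ring oxygen. At the transition state the reacting atoms form a ring of four atoms as well.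

How far has each of these four bonds come at the saddle point?

Bond by bond, the Wiberg order (IAO basis, at B3LYP-D3(BJ)/def2-SVP) at the reactant end of the path, then at the transition state, then at the product end: C8-O1 0.04, 0.44, 0.85; C9-C8 1.76, 1.18, 0.96; C4-C9 1.00, 1.38, 1.62; C4-O1 1.67, 1.28, 1.03.

Now we turn to the atoms themselves and to the question we began with.

The IAO charges on the labelled atoms, at B3LYP-D3(BJ)/def2-SVP, in e, each at the reactant end of the path, at the transition state and at the product end: C8 0.07, 0.27, 0.26; C9 -0.08, -0.23, -0.19; C4 0.42, 0.37, 0.30; O1 -0.50, -0.51, -0.41.

We look at the two ends of the former alkene. C9 is the carbon with one methyl group, next to the carbonyl carbon, and the calculation finds that among the labelled atoms C9 has become more negative by 0.15 e on the way to the transition state, more than any other. Its neighbour C8 is the carbon with two methyl groups, the one that meets the oxygen, and here among the labelled atoms C8 has become more positive by 0.20 e on the way to the transition state, more than any other. What of the four atoms as a set? In the computed charges, taken together, the labelled atoms bear more charge, whatever its sign, at the transition state than at either end of the path. And at which point of the path is this change made? As for the timing, most of the shift in charge on the labelled atoms is done by the transition state.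

That leaves the height of the saddle point. For this ring closure we obtain a 52.0 kcal/mol barrier in electronic energy above the minimum at the reactant end of the path at ωB97M-V/def2-TZVP//B3LYP-D3(BJ)/def2-SVP in the gas phase.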